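`C[C:9](F)=[CH2:6].N#Cc1cccc([C:4](=[O:2])[O:5][OH:1])c1>>C[C@:9]1(F)[CH2:6][O:1]1.N#Cc1cccc([C:4]([OH:2])=[O:5])c1`

`C[C:9](C)=[CH2:6].N#Cc1cccc([C:4](=[O:2])[O:5][OH:1])c1>>C[C:9]1(C)[CH2:6][O:1]1.N#Cc1cccc([C:4]([OH:2])=[O:5])c1`

Read from left to right, both reactions drawn here are of one class: each is an epoxidation of an alkene by a peracid (the Prilezhaev reaction).

In the fluoro member and the methyl member alike, the oxidant is one and the same peracid, `N#Cc1cccc([C:4](=[O:2])[O:5][OH:1])c1`. It is a benzene ring carrying a cyano group and, with one ring carbon between them, a peroxy acid group, in which C4 bears the carbonyl oxygen O2 as well as O5, and O5 is bonded to O1, which carries H1. In both members the partner is an alkene with a methylene end, C6, double-bonded to C9, and C9 carries a methyl group. The bond changes are shared as well. C6-O1 and C9-O1 form, so O1 bridges the two alkene carbons, and C6-C9 drops to a single bond. O1-H1 and O1-O5 break, and H1-O2 forms. At the acid carbon, C4-O2 drops to a single bond and O5-C4 rises to a double bond.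

The one group that is changed stands on C9: a fluorine atom in the fluoro member, a second methyl group in the methyl member. It is bonded directly to a reacting atom, C9 being one of the two alkene carbons that take a new bond to O1.

In both members the peracid ends as the carboxylic acid `N#Cc1cccc(C(=O)O)c1`, its cyano group untouched. The alkene ends as an epoxide, a three-membered ring of two carbons and one oxygen: `C[C@]1(F)CO1` in the fluoro member, `CC1(C)CO1` in the methyl member.

Each structure is the one optimised at B3LYP-D3(BJ)/def2-SVP, whatever the level of its energy; for either member a barrier is the height above the separated molecules; gaps of 1.0 kcal/mol or less are left uncalled; the barriers are given in electronic energy, in the gas phase.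

For the fluoro member the barrier at B3LYP-D3(BJ)/def2-SVP is 11.0 kcal/mol, for the methyl member it is 8.1 kcal/mol; between the two lies a gap of 2.9 kcal/mol, the methyl member being the lower.

The fluoro member's barrier stands at 21.5 kcal/mol and the methyl member's at 18.4 kcal/mol at ωB97M-V/def2-TZVP: the methyl member has the lower barrier, by 3.1 kcal/mol.

Between B3LYP-D3(BJ)/def2-SVP and ωB97M-V/def2-TZVP the two barriers move by +10.5 kcal/mol (the fluoro member) and +10.3 kcal/mol (the methyl member); the gap, the methyl member's barrier less the fluoro member's, goes from -2.9 kcal/mol to -3.1 kcal/mol: a move of 0.2 kcal/mol.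

Over 474 counted pairs, made of 397 reactions of this class, barriers move by 11.5 kcal/mol in the median, gaps by 0.7 kcal/mol, each taken without its sign; in eight of ten pairs the gap moves by 1.3 kcal/mol at most; taken over the 354 pairs whose gap is called at B3LYP-D3(BJ)/def2-SVP: the same order at ωB97M-V/def2-TZVP in 334, the other order in 2, too close to call in 18; this pair is one of those counted.

For a further pair of this class, take the gap at B3LYP-D3(BJ)/def2-SVP as the estimate of the gap at ωB97M-V/def2-TZVP, usually to within 1.3 kcal/mol; a barrier by itself moves by 11.5 kcal/mol in the median, at least twice as far as a gap (0.7 kcal/mol); the 1.3 kcal/mol comes from the spread of the gaps' moves and says nothing of the error of either level.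

The gap of this pair moves by 0.2 kcal/mol, which lies within the 1.3 kcal/mol that covers eight cases of ten; the order of the two holds, with the methyl member the lower at B3LYP-D3(BJ)/def2-SVP as at ωB97M-V/def2-TZVP.

How often such an estimate holds was counted on some computed cases of the class; for further cases it may hold less often.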